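`C/[N+:5]([O-:1])=[CH:7]/C1CC1.C[C:8]#[C:4]CO>>C[N:5]1[O:1][C:4](CO)=[C:8](C)[C@H:7]1C1CC1`

`C/[N+:5]([O-:1])=[CH:7]/C1CC1.CO[C:4]#[C:8]C>>CO[C:4]1=[C:8](C)[C@H:7](C2CC2)[N:5](C)[O:1]1`

The pair shown is made of two reactions of a single class: each time, from left to right as drawn, a 1,3-dipolar cycloaddition of a nitrone to an alkyne.

The hydroxymethyl member and the methoxy member start from one nitrone, in which N5 bears a methyl group and is bonded to O1 and doubly to C7, with a cyclopropyl group on C7; N5 carries a formal positive charge and O1 a formal negative charge. The other left-hand molecule in each case is an alkyne with the triple bond C8-C4 and a methyl group on C8. In the hydroxymethyl member, C4 of this alkyne bears a hydroxymethyl group; in the methoxy member, it bears a methoxy group. The right-hand side of each reaction is a single uncharged molecule with a ring of five atoms, running N5, O1, C4, C8, C7 and back to N5. Two bonds form, C7-C8 and O1-C4. C7-N5 drops to a single bond, and C8-C4, triple on the left-hand side, is a double bond on the right-hand side. The one changed group sits directly on C4, an atom whose bonds change, on both sides: on an alkyne carbon on the left, and on the ring carbon bonded to O1 on the right.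

Only the level changes; the reaction energies stay electronic and in the gas phase; reaction energies are ranked with their signs, the more negative being the lower, and not ranked at 1.0 kcal/mol or less apart; one definition serves both members: right-hand side less left-hand side, taken between the separate, relaxed molecules of the two sides; the four numbers rest on the structures optimised at B3LYP-D3(BJ)/def2-SVP. The hydroxymethyl member has a reaction energy of -48.7 kcal/mol at B3LYP-D3(BJ)/def2-SVP, the methoxy member one of -56.8 kcal/mol; the two differ by 8.1 kcal/mol, with the methoxy member the lower. At B3LYP-D3(BJ)/def2-TZVP, -39.7 kcal/mol is computed as the reaction energy of the hydroxymethyl member, -48.2 kcal/mol as that of the methoxy member; the methoxy member's reaction energy is the lower of the two, by 8.5 kcal/mol. Subtracting the hydroxymethyl member's reaction energy from the methoxy member's gives the energy of a formal exchange: the methoxy member's reaction forwards, the hydroxymethyl member's backwards. From B3LYP-D3(BJ)/def2-SVP to B3LYP-D3(BJ)/def2-TZVP, +9.0 kcal/mol is the shift of the hydroxymethyl member's reaction energy and +8.6 kcal/mol that of the methoxy member's: the difference goes from -8.1 kcal/mol to -8.5 kcal/mol, a change of 0.4 kcal/mol. For 482 counted pairs from 461 reactions of the class, a pair's difference changes by a median of 0.6 kcal/mol, against 7.5 kcal/mol for a reaction energy alone, both as sizes; in eight pairs out of ten the change is 1.1 kcal/mol or less; 315 pairs can be ranked at B3LYP-D3(BJ)/def2-SVP, and at B3LYP-D3(BJ)/def2-TZVP the ranking is unchanged in 285, reversed in none and lost, as too close, in 30; this pair was itself counted for the class. For a pair of the class that was not counted, the difference at B3LYP-D3(BJ)/def2-TZVP can be put equal to the one at B3LYP-D3(BJ)/def2-SVP, a rule that is off by 1.1 kcal/mol or less eight times out of ten; the lower member stays the lower in 285 of 315 pairs that can be ranked; for a single reaction energy the median shift is 7.5 kcal/mol: at least twice a difference's 0.6 kcal/mol; agreement between the two settings is counted; the accuracy of either level is a separate matter. This pair: a change of 0.4 kcal/mol in the difference, within the 1.1 kcal/mol that covers eight pairs in ten; the ranking is the same both times: the methoxy member lies lower at B3LYP-D3(BJ)/def2-SVP and at B3LYP-D3(BJ)/def2-TZVP.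

How often such an estimate holds was counted on some computed cases of the class; for further cases it may hold less often.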